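`c1([cH:6][c:4](-[c:8]2[c:2]([S:10]C[C@@H](O)CN3CCN(C)CC3)c(nc3[c:1]2[cH:3]c(cc3)C(F)(F)F)O)[c:5]([O:9]C)cc1)Cl`

The part that moves is the aryl ring with the methoxy group and the chlorine, joined through C4 to C8 of the fused ring system. Here it is:

`c1([cH:6][c:4](-[c:8]2[c:2]([S:10]C[C@@H](O)CN3CCN(C)CC3)c(nc3[c:1]2[cH:3]c(cc3)C(F)(F)F)O)[c:5]([O:9]C)cc1)Cl`

Both energies and geometries were obtained with a neural network potential, OrbMol v2. What flanks the axis? Around C4-C8, C2 bears a sulfur substituent, C1 belongs to a fused ring, C5 bears a methoxy group and C6 bears a hydrogen. What happens here is the passage of two linked aromatic rings through a common plane. Which atoms meet on the way through? In the flat form C5 lines up with C1, and C6 with C2. A second flat form, C5 beside C2, was left out.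

A forecaster saw only this drawing and this motion, and reasoned from the contacts around the axis. With the sulfur on C2, the peri hydrogen H3 on the C1 side and the methoxy oxygen O9 on the aryl ring all in the way, the forecaster took the rest geometry to sit not far from perpendicular, a little off because of weak contact between the methoxy oxygen and its neighbours. In the passage O9 had to slip past H3 while H6 had to slip past the bulky S10, and both contacts looked severe. The trifluoromethyl group beside H3 seemed to pin that hydrogen in place, while the sulfur could bend outward only as far as the hydroxyl-bearing carbon on its other side allowed, with its chain rotating out of the plane to make room. The forecaster pictured the methyl of the methoxy group turning away, the central bond stretching and both rings buckling at the transition state. This pairing avoided the worse crossing of oxygen against sulfur, yet it still resembled a hindered trisubstituted biaryl, and on that likeness the forecaster committed to a barrier of that order.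

Now open the calculation. The potential was built to copy ωB97M-V with def2-TZVPD. How far does the ring travel? The twist of one ring against the other goes from about 65° in the first minimum to 8° at the saddle point and to about 65° in the second minimum. For the twist at the start the forecast was 82°, about 17° too wide. At the transition state the torsion angle C5-C4-C8-C2 comes to 178°. What happens along the edges? On the edge where C5 faces C1, the closest contact at the transition state is O9···H3 at 2.14 Å. At the saddle point, where C6 meets C2, H6···S10 is down to 2.26 Å. C4-C8 goes from 1.49 Å in the first minimum to 1.50 Å in the transition state and to 1.49 Å in the second minimum. The angle C5-C4-C8 passes from 121° through 128° in the transition structure to 121°.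

What does the passage cost? Barriers start from the first minimum, in gas-phase electronic energy, unless said otherwise. The ring pays a barrier of 32.0 kcal/mol in electronic energy. The path started from a single initial conformer. For the barrier in electronic energy the forecast was 22.0 kcal/mol, 10.0 kcal/mol too low. The same crossing carries a barrier of 32.9 kcal/mol in free energy at 298 K, low modes treated after Grimme. And how do the two minima compare? End minus start is 0.6 kcal/mol in electronic energy, too little to call one the lower. The free energy of the step at 298 K comes to 0.3 kcal/mol.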